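How high is the barrier for this step, and how far does that number depend on the level of theory?

Let us start with the ring in which the bonds change, and for that you need the reaction as drawn: `Cl/[CH:9]=[CH:7]/[O:6][CH2:3][C:4]#[CH:1]>>Cl[C@H:9]([CH:1]=[C:4]=[CH2:3])[CH:7]=[O:6]`. At the transition state the reacting atoms form a ring of six atoms, and you can walk round it by the labels: C9, C7, O6, C3, C4, C1 and back to C9.

Read the left side along that path. C9 carries the chlorine and a double bond to C7. C7 is bonded to O6, O6 to the methylene carbon C3, and C3 to C4. C4 is joined to C1 by a triple bond, and C1 is the alkyne end.

Now read the right side. C9 still carries the chlorine, and C9-C1 forms as the new bond. O6-C3 breaks, so O6 ends up as the oxygen of an aldehyde group on C7, and C3 as the methylene end of a chain of three carbons. C7-O6 rises to a double bond, and C9-C7 drops to a single bond. C3-C4 rises to a double bond, and the triple bond C4-C1 becomes a double bond. Count them: one bond forms, one breaks, and four change their order. As drawn, from left to right, this step is a propargyl Claisen-type [3,3]-sigmatropic rearrangement to an allene.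

Your question now splits into three. What does each other level do to the barrier at this one saddle point? How high is the barrier at each level? And what is the reaction energy at each level?

First, a word on where the structures come from. The saddle point and the minima on both sides were optimised at B3LYP-D3(BJ)/def2-SVP, which is the geometry's own level, and every other level here is a single point on those geometries. The level is B3LYP-D3(BJ)/def2-SVP in the gas phase and the energies are given in electronic energy, unless something else is named; a barrier is counted from the reactant at its lowest located minimum.

Take the shifts in turn, beginning with the level that has a different name for both its functional and its basis set. Set against B3LYP-D3(BJ)/def2-SVP, B3LYP/6-31G(d)//B3LYP-D3(BJ)/def2-SVP moves the barrier, counted from the reactant at its lowest located minimum, by 0.3 kcal/mol, which counts as about the same, both in electronic energy in the gas phase. The next level has another basis set: set against B3LYP-D3(BJ)/def2-SVP, B3LYP-D3(BJ)/def2-TZVP//B3LYP-D3(BJ)/def2-SVP lowers the barrier, counted from the reactant at its lowest located minimum, by 1.2 kcal/mol, both in electronic energy in the gas phase. Another functional on that basis set comes next: set against B3LYP-D3(BJ)/def2-SVP, ωB97M-V/def2-TZVP//B3LYP-D3(BJ)/def2-SVP raises the barrier, counted from the reactant at its lowest located minimum, by 4.7 kcal/mol, both in electronic energy in the gas phase. One further functional on that basis set closes the series: set against B3LYP-D3(BJ)/def2-SVP, ωB97X-D/def2-TZVP//B3LYP-D3(BJ)/def2-SVP raises the barrier, counted from the reactant at its lowest located minimum, by 5.6 kcal/mol, both in electronic energy in the gas phase.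

Now the height itself, level by level, beginning at the geometry's own level. The barrier in electronic energy above the reactant at its lowest located minimum in the gas phase, always with the saddle point and the minima on both sides as optimised at B3LYP-D3(BJ)/def2-SVP, comes to 25.6 kcal/mol at B3LYP-D3(BJ)/def2-SVP, 25.8 kcal/mol at B3LYP/6-31G(d), 24.4 kcal/mol at B3LYP-D3(BJ)/def2-TZVP, 30.2 kcal/mol at ωB97M-V/def2-TZVP and 31.1 kcal/mol at ωB97X-D/def2-TZVP.

The last question concerns the two sides of the reaction. The step carries a -25.7 kcal/mol reaction energy in electronic energy between the separate, relaxed molecules of the two sides at B3LYP-D3(BJ)/def2-SVP in the gas phase. In the same order of levels, the next single point gives a -26.1 kcal/mol reaction energy in electronic energy between the separate, relaxed molecules of the two sides at B3LYP/6-31G(d)//B3LYP-D3(BJ)/def2-SVP in the gas phase. Then comes a -25.3 kcal/mol reaction energy in electronic energy between the separate, relaxed molecules of the two sides at B3LYP-D3(BJ)/def2-TZVP//B3LYP-D3(BJ)/def2-SVP in the gas phase. Next stands a -23.5 kcal/mol reaction energy in electronic energy between the separate, relaxed molecules of the two sides at ωB97M-V/def2-TZVP//B3LYP-D3(BJ)/def2-SVP in the gas phase. The series ends with a -24.1 kcal/mol reaction energy in electronic energy between the separate, relaxed molecules of the two sides at ωB97X-D/def2-TZVP//B3LYP-D3(BJ)/def2-SVP in the gas phase.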